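The groups next to the metal come first, and this drawing holds them: `[Ni:5]([CH2:2][CH2:4]c1cc(cnc1)OC(c1ccc(N(C)C)cc1)=O)(<-[P:1](C(C)C)(C(C)C)C(C)C)[Br:6]>>[NiH:5]<-1(<-[CH:4](=[CH2:2]1)c1cc(OC(c2ccc(N(C)C)cc2)=O)cnc1)([Br:6])<-[P:1](C(C)C)(C(C)C)C(C)C`. At the start Ni5 carries triisopropylphosphine and bromide. The remaining group is an alkyl chain, bonded to Ni5 through C2, and C4 of that chain carries a pyridine ring; an ester oxygen on that ring leads on to a benzene ring with a dimethylamino group. The neural network potential OrbMol v2 supplied both geometries and energies. What is the chain about to do? What happens here is the loss of a beta hydrogen from a nickel alkyl to the metal. Now read the labels: as the drawing has it, Ni5-H4 forms, and C4-H4 breaks; C4 joins Ni5 as part of the bound alkene. What else ties the chain to the metal? The drawing omits it, but at the start H4 and C4 are already held by Ni5, an agostic contact. Where do the groups stand? At the start C2 stands across Ni5 from P1, at the end the former H4 from Br6, and no rearranged form was computed. And the electrons? The complex was taken as a singlet throughout.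

The forecaster was given the drawing, the kind of step, the method and a note on the starting form, but no number. The forecaster read the start as a tightly held, electron-poor nickel centre with only three true ligands, and judged that much of the approach had already been paid for, with the ring of Ni5, C2, C4 and H4 in place. All that remained, it reasoned, was a short slide of H4 from C4 to the metal while C2 and C4 became a side-on alkene. Bromide, it thought, gave electrons to the metal and kept it compact, while the large phosphine favoured few ligands and left this step within one molecule unblocked. The phosphine was also taken to have weakened Ni5-C2 already, readying that bond to join the alkene hold, and bromide seemed a gentle partner for the arriving hydride. The forecaster counted the aromatic ring on C4 in favour, reasoning that the growing double bond could share electrons with the electron-poor pyridine ring and that C4 could bear the loss of hydride fairly well. Against that, it judged, stood the comfort of the held start, along with the crowding the aryl group added as C4 moved in on the metal. On balance it looked for a low barrier and an early-to-middle saddle point, with Ni5-H4 already almost a full bond.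

Now turn to the calculation. OrbMol v2 approximates ωB97M-V/def2-TZVPD, and a small network trained at that level on similar steps corrected the electronic energies. Which zero do you count from? The zero is the starting minimum, in gas-phase electronic energy. The path then crosses a saddle point 1.8 kcal/mol above the start. A single initial conformer stands behind the barrier. The forecast of 7.0 kcal/mol for the barrier ended up 5.2 kcal/mol too high. The end minus the start comes to -0.3 kcal/mol, and the two count as level. How far can you trust those energies? In one direction, forward or back, the barrier is near the error of the method. Zero-point energy is missing from the electronic energies, while a hydrogen moves in this step.

Follow the atoms next. C4-H4 is 1.23 Å in the reactant form, and Ni5-C4 is 2.09 Å in the reactant form. What happens to the new bond? Ni5-H4 comes to 1.44 Å in the transition structure, against 1.59 Å in the reactant form and 1.43 Å in the product form. The guess for Ni5-H4 in the transition state, 1.48 Å, ended up 0.04 Å too long. No length is given for C4-H4 in the transition structure, where the method is less sure. How does the chain answer? Ni5-C2 is 1.89 Å in the reactant form and 2.00 Å in the transition structure, and C2-C4 stands at 1.40 Å at the saddle point, against 1.47 Å in the reactant form and 1.36 Å in the product form. And the ligands? At the saddle point Ni5-P1 measures 2.19 Å; it is 2.25 Å in the reactant form and 2.15 Å in the product form. Ni5-Br6 measures 2.35 Å in the transition structure, against 2.30 Å in the reactant form and 2.38 Å in the product form. Last, take the moving hydrogen against the phosphine. In the reactant form the angle P1-Ni5-H4 is 89°, at the transition state 82°, in the product form 77°.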